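Which groups sit at the reacting atoms can be read from the reaction as drawn: `Clc1ccccc1[C:5]([CH:8]=[C:10]=[O:4])=[O:2].CO[C:9]#[CH:3]>>CO[c:9]1[o:2][c:5](-c2ccccc2Cl)[cH:8][c:10](=[O:4])[cH:3]1`. The step drawn here, read from left to right, is a [4+2] cycloaddition of an alpha-oxoketene with an alkyne to a 4H-pyran-4-one. In the oxoketene, C5 is a carbonyl carbon: it holds O2 by a double bond and carries an aryl ring whose chlorine stands on the ring carbon next to the point of attachment. The third neighbour of C5 is C8, which bears one hydrogen and no other substituent. C8 is doubly bonded to C10, and C10 is doubly bonded to O4, so the ketene unit of C8, C10 and O4 stands directly on the carbonyl carbon. The four atoms O2, C5, C8 and C10 form an open chain, with O2 and C10 at its two ends. In the alkyne, C9 and C3 are joined by a triple bond. C9 carries the methoxy group through its oxygen, and C3 carries one hydrogen. The methoxy group therefore stands on the alkyne carbon that meets O2, and the hydrogen on the one that meets C10. Two bonds form in this step: O2-C9 and C10-C3. No bond breaks. The new bonds join the ends of the chain to the two alkyne carbons, so a six-membered ring closes, made of O2, C5, C8, C10, C3 and C9. Within it, O2-C5 drops to a single bond and C8-C10 drops to a single bond. C5-C8 rises to a double bond, and C9-C3 is a double bond in the product. O2 is now the ring oxygen, bonded to C5 and C9; C5 keeps the aryl ring, C9 the methoxy group, C8 and C3 one hydrogen each, and C10 holds O4 as the ring carbonyl. B3LYP-D3(BJ)/def2-SVP, gas phase, for energies, geometries and harmonic frequencies alike; in this class two molecules meet at the saddle point, and both barriers count from the separated molecules. The energy that vibrations keep at absolute zero, the zero-point energy, differs between starting point and saddle point: that difference is added. In electronic energy 2.8 kcal/mol, with zero-point energy 3.6 kcal/mol: this reaction's correction comes to +0.8 kcal/mol. Four in five of 239 counted reactions of the class show a correction from +0.7 kcal/mol to +1.3 kcal/mol, median +1.0 kcal/mol. What to try on a further reaction of the class: add 1.0 kcal/mol, allow a margin of 0.3 kcal/mol; at least four cases in five stayed inside that. Here: 2.8 kcal/mol plus 1.0 kcal/mol makes 3.8 kcal/mol, against 3.6 kcal/mol computed: 0.2 kcal/mol apart, inside the margin.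

How often such an estimate holds was counted on some computed cases of the class; for further cases it may hold less often.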